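Look first at what sits around the reacting atoms. In `O[CH2:4][OH:9]` the carbon C4 carries two hydroxyl groups and two hydrogens; one of those hydrogens is H4, and one of the hydroxyl oxygens is O9, which holds H9. In `[H]/[N:6]=[N:5]\N` the nitrogens N5 and N6 share a double bond; N5 carries an amino group and N6 a single hydrogen. The products are `O=CO` and `NNN`.

Which bonds have to change? N5-H4 forms and N6-H9 forms. C4-H4 breaks and H9-O9 breaks. C4-O9 rises to a double bond, and N5-N6 drops to a single bond. Count the atoms C4, H4, N5, N6, H9 and O9 and you see that they close a ring of six.

What would you expect from the drawing alone? A forecaster who saw only the structures reasoned that the two hydrogens are unequal. It reasoned that H9 should move easily from oxygen to nitrogen as a proton. The forecaster thought that N5 would then accept H4 more readily as a hydride. Stretching the bond from carbon to H4 was expected to be the costly part, and the forecaster held that this cost would set the barrier. The second hydroxyl group on C4 was expected to ease that departure, and the proton move was expected to prepare the nitrogen partner, so the forecaster guessed a barrier below that of a hydride-first route. Within the hydride transfer, the forecaster expected C4-H4 to lengthen before N5-H4 is made. The forecaster concluded that the transition state would be late, since the proton should already have moved, and that the path would run in two stages.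

Now walk along the path. Two conventions before any figure: bond orders are Wiberg bond orders in the IAO basis, and energies are given in electronic energy at B3LYP-D3(BJ)/def2-SVP in the gas phase, unless something else is named, and a barrier is counted from the complex of the two partners.

Where do the four bonds to hydrogen stand near the reactant end? In the calculation, 3% into the stretch of the path in which the bonds change, the electronic energy at B3LYP-D3(BJ)/def2-SVP in the gas phase stands at 14.6 kcal/mol above the complex of the two partners; N5-H4 is 1.83 Å long (bond order 0.06), N6-H9 is 1.61 Å long (0.16), C4-H4 is 1.11 Å long (0.88), H9-O9 is 0.99 Å long (0.72).

Where along this stretch does the top of the path come? The calculation finds that the transition state lies at 50% of the stretch of the path in which the bonds change. On its position: the blind forecast that the transition state would be late does not hold: judged by how far the bond changes have come, the transition state is central.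

How high is that top? The calculation gives a 35.6 kcal/mol barrier in electronic energy above the complex of the two partners at B3LYP-D3(BJ)/def2-SVP in the gas phase. Beside it stands a 45.8 kcal/mol barrier in electronic energy above the complex of the two partners at ωB97M-V/def2-TZVP//B3LYP-D3(BJ)/def2-SVP in the gas phase. On the height: the blind forecast of 30.0 kcal/mol for the barrier in electronic energy above the complex of the two partners at B3LYP-D3(BJ)/def2-SVP in the gas phase came out 5.6 kcal/mol too low.

Next, look beyond the top at the same four bonds, and see where H4 and H9 now sit. In the calculation, 75% into the stretch of the path in which the bonds change, the electronic energy at B3LYP-D3(BJ)/def2-SVP in the gas phase stands at 23.8 kcal/mol above the complex of the two partners; N5-H4 is 1.08 Å long (bond order 0.77), N6-H9 is 1.03 Å long (0.82), C4-H4 is 1.64 Å long (0.15), H9-O9 is 1.63 Å long (0.10).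

Do the two hydrogens travel as a pair? The calculation finds that along the path N6-H9 changes before N5-H4, and along the path C4-H4 lags behind H9-O9. You can pin this down with the midpoints: N6-H9 reaches half of its change at 38% of the stretch of the path in which the bonds change, while N5-H4 reaches half of its change at 55% of that stretch.

And the two bonds to H4 among themselves? On that sequence: the blind forecast that C4-H4 would change before N5-H4 along the path stays open: the calculation does not settle it.

That leaves the shape of the path as a whole: the forecast that the path would run in two stages does not hold: the path runs in one stage.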